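`O=[C:2]1[N:4](O)[CH2:3][CH2:6]1`

Two bonds of the ring have to break: C3-C6 breaks, and N4-C2 breaks. The starting compound `O=[C:2]1[N:4](O)[CH2:3][CH2:6]1` is a ring of four atoms as drawn, made up of the carbonyl carbon C2, the nitrogen N4 that bears a hydroxyl group, and the two methylene carbons C3 and C6. The bonds to be cut lie across the ring from each other, so the molecule falls into two pieces. One piece keeps C3 and N4 and appears as `O[N:4]=[CH2:3]`, in which C3-N4 rises to a double bond. The other piece keeps C6 and C2 and appears as `O=[C:2]=[CH2:6]`, in which C6-C2 rises to a double bond while the carbonyl oxygen stays on C2. At the saddle point the reacting atoms form a ring of four atoms, namely C2, N4, C3 and C6.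

The saddle point and the minima on both sides of it were optimised at B3LYP-D3(BJ)/def2-SVP in the gas phase. The other levels discussed below enter as single points on those structures. What remains open for a reader of such a case is a matter of numbers. By how much does the barrier of this one step differ when the energy is taken at another level? What is the share of the dispersion term? And how high is the barrier itself at each level?

A convention comes before any energy: unless something else is named, an energy here is an electronic energy at B3LYP-D3(BJ)/def2-SVP in the gas phase, and a barrier is counted from the minimum at the reactant end of the path.

The shifts are taken up ahead of the barriers, beginning with the dispersion term. For this fragmentation, at B3LYP-D3(BJ)/def2-SVP, in electronic energy, the D3(BJ) dispersion term moves the barrier, counted from the minimum at the reactant end of the path, by 0.8 kcal/mol, which counts as about the same. Next comes the remaining level. In the calculation, set against B3LYP-D3(BJ)/def2-SVP, ωB97M-V/def2-TZVP//B3LYP-D3(BJ)/def2-SVP raises the barrier, counted from the minimum at the reactant end of the path, by 3.2 kcal/mol, both in electronic energy in the gas phase.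

These statements concern these levels and this one saddle point; nothing about other cases is shown by them. As for the barriers, on the geometries optimised at B3LYP-D3(BJ)/def2-SVP, the saddle point's and those of the minima on both sides, the barrier in electronic energy above the minimum at the reactant end of the path in the gas phase comes to 62.2 kcal/mol at B3LYP-D3(BJ)/def2-SVP, 63.0 kcal/mol at B3LYP/def2-SVP and 65.4 kcal/mol at ωB97M-V/def2-TZVP.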